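I look at what sits on the reacting atoms. The imine is `C[C:1](C)=[NH:4]`. Its carbon C1 carries two methyl groups, and N4 carries one hydrogen. The alkene is `C[C:8](C)=[CH2:5]`. C8 carries two methyl groups, and C5 is a plain methylene end. Two double bonds, four reacting atoms, so a ring of four atoms closes either way.

Now the fork. The two molecules can line up in two senses. In channel 2, written `C[C:1](C)=[NH:4].C[C:8](C)=[CH2:5]>>C[C:1]1(C)[NH:4][CH2:5][C:8]1(C)C`, C1-C8 forms and C5-N4 forms. The product is `CC1(C)CNC1(C)C`, and in it the two carbons with paired methyl groups are ring neighbours. In channel 1, written `C[C:8](C)=[CH2:5].C[C:1](C)=[NH:4]>>C[C:1]1(C)[NH:4][C:8](C)(C)[CH2:5]1`, C1-C5 forms and N4-C8 forms. The product is `C[C:1]1(C)[CH2:5][C:8](C)(C)[NH:4]1`, and there N4 stands between the two carbons with paired methyl groups. In both channels C8-C5 drops to a single bond and C1-N4 drops to a single bond. That is all the drawings give me.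

What would somebody say who has only these drawings? The forecaster reasoned that C5 should be the nucleophilic end of the alkene and that C8 should carry positive charge best. It reasoned that C1 should be the electrophilic end of the imine and that N4 should be the basic end. The forecaster argued that channel 1 would pair these roles properly and that channel 2 would invert them. It thought that the C1-C8 bond of channel 2 would also push four methyl groups close around one forming bond. The forecaster expected that channel 1 would have the clearly lower barrier.

I go to the saddle points, channel 2 to begin with. The four reacting atoms make a ring, and the calculation gives 2.20 Å for C1-C8 and 2.02 Å for C5-N4 at the transition state of channel 2. Next channel 1, again a ring of four atoms. The calculation gives 2.07 Å for C1-C5 and 2.12 Å for N4-C8 at the transition state of channel 1.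

How far have the bonds come? A word on the measure: the bond orders are of Wiberg's kind, in the IAO basis, at B3LYP-D3(BJ)/def2-SVP on the data set's geometries. On the position of the two saddle points: the transition state is early in both channels. Side by side, the two channels are about the same in the mean share of their change in bond order that the two forming bonds have made and the synchronicity, all at the transition state. I leave the geometry there.

Now I need energies. The convention comes before them: what follows is electronic energy at B3LYP-D3/TZVP in the gas phase wherever nothing else is named, with each barrier counted from the separate reactants, each as the data set optimised it on its own. The energies are the RGD1 data set's own, at B3LYP-D3/TZVP; the set assigned each saddle point to its reaction with a trained classifier and reports no path followed from any of them at a DFT level; bond orders and charges are ours, at B3LYP-D3(BJ)/def2-SVP on the data set's geometries.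

I take the two product sides next. The calculation finds that the reaction energy in electronic energy at B3LYP-D3/TZVP in the gas phase (between the molecules of the two sides, each as the data set optimised it on its own) on channel 1, -5.3 kcal/mol, is lower than that on channel 2, -1.0 kcal/mol.

Now the barriers, both from the common zero. On which channel has which barrier: the blind forecast that channel 1 would have the lower barrier holds: the barrier in electronic energy at B3LYP-D3/TZVP in the gas phase (above the separate reactants, each as the data set optimised it on its own) on channel 1, 63.0 kcal/mol, is lower than that on channel 2, 74.0 kcal/mol. By the calculation, the barrier in electronic energy at B3LYP-D3/TZVP in the gas phase (above the separate reactants, each as the data set optimised it on its own) of channel 2 lies 11.0 kcal/mol above that of channel 1. The verdict between the two reads plainly: channel 1 is favoured over channel 2, of the channels that the data set holds from this reactant. On the size of the gap: the blind forecast of 8.0 kcal/mol for the gap by which channel 1 would lie below the other, both barriers taken in electronic energy at B3LYP-D3/TZVP in the gas phase (above the separate reactants, each as the data set optimised it on its own), came out 3.0 kcal/mol too small.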